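Start with this step, as drawn: `c1coc([C:5]([CH:1]=[CH2:3])=[O:6])c1.C1C[CH:7]=[CH:4]O1>>c1coc([C:5]2=[CH:1][CH2:3][C@H:7]3CCO[C@H:4]3[O:6]2)c1`. The step drawn here, read from left to right, is a hetero-Diels-Alder reaction of a heterodiene with an alkene.

What has to be made? Two new single bonds: C3-C7, between the terminal methylene carbon of the vinyl group and one alkene carbon of the ring, and O6-C4, between the carbonyl oxygen and the other alkene carbon. What has to be broken? Outright, nothing: four further bonds change their order.

Who are the two partners? One molecule is a ketone. C5 is its carbonyl carbon, double-bonded to O6, and it bears a furan ring on one side, attached through the furan carbon next to the ring oxygen, and a vinyl group on the other, with C1 joined to C5 and C3 as the terminal methylene carbon. So O6, C5, C1 and C3 make up the heterodiene, a chain with two double bonds, C5-O6 and C3-C1. The other molecule is 2,3-dihydrofuran, a five-membered ring with one oxygen. C4 carries that ring oxygen and one hydrogen, C7 carries a ring methylene and one hydrogen, and C7-C4 is the ring's one double bond.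

Now the order changes. C3-C1 drops to a single bond, C5-O6 drops to a single bond, C7-C4 drops to a single bond, and C1-C5 rises to a double bond. At the saddle point the reacting atoms form a ring of six atoms, exo.

What is new in the product? A six-membered ring of O6, C5, C1, C3, C7 and C4, fused to the five-membered ring along C7-C4. C4 now bears two oxygens, O6 and the ring oxygen, and C5 bears the furan ring on its new double bond.

Barriers from the separated molecules, in electronic energy, in the gas phase, on geometries optimised at B3LYP-D3(BJ)/def2-SVP. This step's barrier reads 17.9 kcal/mol at M06-2X/def2-TZVP and 18.3 kcal/mol at ωB97M-V/def2-TZVP, a move by +0.4 kcal/mol. Of its class 153 steps are computed alike: for them that move has a median of +0.4 kcal/mol, and eight of ten lie between 0.0 kcal/mol and +0.8 kcal/mol: this step lies inside that span. A small median move, +0.4 kcal/mol: what counts on a next step of this class computed alike is the allowance, 0.4 kcal/mol around the barrier at M06-2X/def2-TZVP with the median added: it held in eight of ten or more of these steps. On this step itself 17.9 kcal/mol with the median added gives 18.3 kcal/mol, 0.0 kcal/mol from the 18.3 kcal/mol at ωB97M-V/def2-TZVP: within that allowance; with nothing added the two barriers lie 0.4 kcal/mol apart; this step is itself among the 153 steps counted.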